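Exam question: what barrier does the calculation give for the step below, and how far does that number differ from level to level on a single set of optimised structures?

In the step `C[C:6]1=[CH:8][C:3](=O)[C@@:1]1(C)C1CC1>>C/[C:6]([CH:8]=[C:3]=O)=[C:1](/C)C1CC1`, C1 carries a methyl group and a cyclopropyl group and is bonded to the carbonyl carbon C3, while C6 carries a methyl group and C8 carries one hydrogen. The left side holds a ring of four carbons, C1, C3, C8 and C6, with the ring double bond between C6 and C8. On the right side the ring is open: C3-C1 breaks, C3-C8 rises to a double bond, C6-C1 rises to a double bond, and C8-C6 drops to a single bond.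

The step drawn here, read from left to right, is an electrocyclic ring opening of a cyclobutenone to a vinylketene.

The saddle point and the minima on both sides were optimised at B3LYP-D3(BJ)/def2-SVP, and each further level is a single point on those structures. How high is the barrier for breaking C3-C1, and what reaction energy goes with it? How far does each further level stand from the values of the geometry's own level?

Unless something else is named, barriers are counted from the reactant at its lowest located minimum and given in electronic energy, in the gas phase, at B3LYP-D3(BJ)/def2-SVP. The step needs a 28.7 kcal/mol barrier at B3LYP-D3(BJ)/def2-SVP in the gas phase, in electronic energy, above the reactant at its lowest located minimum. With it goes a 2.0 kcal/mol reaction energy at B3LYP-D3(BJ)/def2-SVP in the gas phase, in electronic energy, between the reactant and the product, each at its lowest located minimum.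

Next comes B3LYP/def2-SVP, which gives a 29.2 kcal/mol barrier at B3LYP/def2-SVP//B3LYP-D3(BJ)/def2-SVP in the gas phase, in electronic energy, above the reactant at its lowest located minimum. Beside that barrier stands a 1.5 kcal/mol reaction energy at B3LYP/def2-SVP//B3LYP-D3(BJ)/def2-SVP in the gas phase, in electronic energy, between the reactant and the product, each at its lowest located minimum. In electronic energy in the gas phase, the change from B3LYP-D3(BJ)/def2-SVP to B3LYP/def2-SVP//B3LYP-D3(BJ)/def2-SVP moves the barrier, counted from the reactant at its lowest located minimum, by 0.5 kcal/mol: the two values count as about the same.

What of a change of basis set, to B3LYP/6-31G(d)? Here the step needs a 29.1 kcal/mol barrier at B3LYP/6-31G(d)//B3LYP-D3(BJ)/def2-SVP in the gas phase, in electronic energy, above the reactant at its lowest located minimum. Alongside comes a 2.1 kcal/mol reaction energy at B3LYP/6-31G(d)//B3LYP-D3(BJ)/def2-SVP in the gas phase, in electronic energy, between the reactant and the product, each at its lowest located minimum. In electronic energy in the gas phase, the change from B3LYP-D3(BJ)/def2-SVP to B3LYP/6-31G(d)//B3LYP-D3(BJ)/def2-SVP moves the barrier, counted from the reactant at its lowest located minimum, by 0.4 kcal/mol: the two values count as about the same.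

How does B3LYP-D3(BJ)/def2-TZVP place the step? The calculation has a 27.3 kcal/mol barrier at B3LYP-D3(BJ)/def2-TZVP//B3LYP-D3(BJ)/def2-SVP in the gas phase, in electronic energy, above the reactant at its lowest located minimum. With that barrier goes a -0.8 kcal/mol reaction energy at B3LYP-D3(BJ)/def2-TZVP//B3LYP-D3(BJ)/def2-SVP in the gas phase, in electronic energy, between the reactant and the product, each at its lowest located minimum. In electronic energy in the gas phase, the change from B3LYP-D3(BJ)/def2-SVP to B3LYP-D3(BJ)/def2-TZVP//B3LYP-D3(BJ)/def2-SVP lowers the barrier, counted from the reactant at its lowest located minimum, by 1.4 kcal/mol.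

Two further levels remain, each with another functional. What does PBE0-D3(BJ)/def2-TZVP give for the step? The opening of the ring there needs a 30.0 kcal/mol barrier at PBE0-D3(BJ)/def2-TZVP//B3LYP-D3(BJ)/def2-SVP in the gas phase, in electronic energy, above the reactant at its lowest located minimum. Beside it stands a 4.0 kcal/mol reaction energy at PBE0-D3(BJ)/def2-TZVP//B3LYP-D3(BJ)/def2-SVP in the gas phase, in electronic energy, between the reactant and the product, each at its lowest located minimum. In electronic energy in the gas phase, the change from B3LYP-D3(BJ)/def2-SVP to PBE0-D3(BJ)/def2-TZVP//B3LYP-D3(BJ)/def2-SVP raises the barrier, counted from the reactant at its lowest located minimum, by 1.3 kcal/mol.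

The last level is M06-2X/6-311+G(d,p), which gives a 31.3 kcal/mol barrier at M06-2X/6-311+G(d,p)//B3LYP-D3(BJ)/def2-SVP in the gas phase, in electronic energy, above the reactant at its lowest located minimum. Its partner for the two minima is a 2.5 kcal/mol reaction energy at M06-2X/6-311+G(d,p)//B3LYP-D3(BJ)/def2-SVP in the gas phase, in electronic energy, between the reactant and the product, each at its lowest located minimum. In electronic energy in the gas phase, the change from B3LYP-D3(BJ)/def2-SVP to M06-2X/6-311+G(d,p)//B3LYP-D3(BJ)/def2-SVP raises the barrier, counted from the reactant at its lowest located minimum, by 2.6 kcal/mol.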